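The cyclobutyl member: `C1CC([CH2:5]/[CH:1]=[CH:10]\[CH:9]=[CH:3]/[CH:11]=[CH2:7])C1>>C1CC(/[CH:5]=[CH:1]/[CH:10]=[CH:9]\[CH:3]=[CH:11]/[CH3:7])C1`. The 4-(trifluoromethyl)phenyl member: `FC(F)(F)c1ccc([CH2:5]/[CH:1]=[CH:10]\[CH:9]=[CH:3]/[CH:11]=[CH2:7])cc1>>FC(F)(F)c1ccc(/[CH:5]=[CH:1]/[CH:10]=[CH:9]\[CH:3]=[CH:11]/[CH3:7])cc1`. The two reactions shown share their class: either one, taken from left to right as drawn, is a [1,7]-sigmatropic hydrogen shift.

Both reactions share one open chain of seven carbons, labelled in the same sequence, C5, C1, C10, C9, C3, C11, C7, and the same bond changes along it. On the left-hand side of each stands a triene: C5 is a saturated carbon carrying H5 and the varied group, and double bonds join C1 to C10, C9 to C3 and C11 to C7, with C7 a methylene end. On the right-hand side stands the isomeric triene, with C5 now a doubly bonded carbon carrying the varied group, and C7 a methyl end that holds H5. The right-hand side has the H5-C7 bond, which the left-hand side lacks, and the H5-C5 bond is gone. Each of C5-C1, C10-C9 and C3-C11 rises to a double bond; each of C1-C10, C9-C3 and C11-C7 drops to a single bond. The one group changed is the substituent on C5. In the cyclobutyl member it is a four-membered carbocycle, and in the 4-(trifluoromethyl)phenyl member a six-membered benzene ring with a trifluoromethyl group at the ring position opposite the point of attachment. On both sides of each reaction this substituent sits directly on C5, one of the atoms whose bonds change, bonded through a ring carbon. The trifluoromethyl group itself stands further off, across that ring.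

One definition serves both members: right-hand side less left-hand side, taken between the reactant and the product, each at its lowest located minimum; reactants and products keep their gas-phase structures, and the solvent model is applied to these in a single-point calculation; what is compared throughout is the electronic reaction energy at B3LYP-D3(BJ)/def2-SVP; two reaction energies within 1.0 kcal/mol of each other are too close to call; otherwise the more negative one is named as the lower. The cyclobutyl member has a reaction energy of -3.4 kcal/mol in the gas phase, the 4-(trifluoromethyl)phenyl member one of -7.7 kcal/mol; the 4-(trifluoromethyl)phenyl member's reaction energy is the lower of the two, by 4.3 kcal/mol. In a conductor-like polarizable continuum model of toluene, -3.5 kcal/mol is computed as the reaction energy of the cyclobutyl member, -7.8 kcal/mol as that of the 4-(trifluoromethyl)phenyl member: the 4-(trifluoromethyl)phenyl member is lower in reaction energy by 4.3 kcal/mol. Run the 4-(trifluoromethyl)phenyl member's reaction forwards and the cyclobutyl member's backwards, on paper: the energy of that exchange is the 4-(trifluoromethyl)phenyl member's reaction energy less the cyclobutyl member's. Between the gas phase and the conductor-like model of toluene the shifts in reaction energy are -0.1 kcal/mol for the cyclobutyl member, -0.1 kcal/mol for the 4-(trifluoromethyl)phenyl member: the difference stays at -4.3 kcal/mol, the same to the tenth. Within the class (140 counted pairs from 63 reactions), one reaction energy shifts by 0.1 kcal/mol and a pair's difference by 0.1 kcal/mol (median sizes); in eight pairs out of ten the difference changes by 0.3 kcal/mol at most; ranking is possible in the gas phase for 90 pairs: in the conductor-like model of toluene the ranking comes out the same in 88, opposite in none, too close to call in 2; this pair was itself counted. For a pair of the class that was not counted, the difference in the conductor-like model of toluene can be put equal to the one in the gas phase, a rule that is off by 0.3 kcal/mol or less eight times out of ten; of the 90 ranked pairs the ranking survives in 88; in this class one reaction energy alone shifts no more than a difference changes: 0.1 kcal/mol against 0.1 kcal/mol in the median; what is measured is the change of medium, not the error of the continuum model. The rule holds exactly here: the difference is the same to the tenth at both settings; the ranking is the same both times: the 4-(trifluoromethyl)phenyl member lies lower in the gas phase and in the conductor-like model of toluene.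

How often such an estimate holds was counted on some computed cases of the class; for further cases it may hold less often.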